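Which bonds have to be made and which broken in `O=[C:5]=[CH:3]F.CC(Cl)=[C:2]=[O:8]>>C/C(Cl)=[C:2]1/[C@H:3](F)[C:5](=O)[O:8]1`? Two bonds form, C3-C2 and C5-O8. None breaks outright. C3-C5 drops to a single bond, and C2-O8 drops to a single bond.

What does each molecule bring to these changes? `O=[C:5]=[CH:3]F` is a ketene: C5 stands between the unlabelled oxygen and C3, with a double bond to each, and C3 carries the fluorine and a hydrogen. `CC(Cl)=[C:2]=[O:8]` is a ketene as well: C2 stands between O8 and a carbon that carries the methyl group and the chlorine, again with a double bond to each. Each molecule offers two double bonds at one carbon, and each gives up one of them.

What ring comes out of this? Walk round the connections: C3 is joined to C2, C2 to O8, O8 to C5, and C5 back to C3. The product `C/C(Cl)=C1\OC(=O)[C@H]1F` holds a four-membered ring of three carbons and one oxygen.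

Which of the double bonds remain? At C5 the bond to the unlabelled oxygen remains, as a carbonyl group on the ring. At C2 the bond to the carbon with the methyl group and the chlorine remains, and it stands outside the ring. O8 now links C2 and C5, and with the carbonyl group on C5 it completes a cyclic ester. C3 ends with four single bonds, to C2, C5, the fluorine and the hydrogen, and it is a stereocentre as drawn.

How high does the saddle point stand between the complex of the two ketenes and this ring?

No structure was relaxed in a solvent: each number there rests on single points at the gas-phase geometries and is set against the gas phase; energies are electronic, at B3LYP-D3(BJ)/def2-SVP, the barrier counted from the complex of the two partners; 0.5 kcal/mol or less counts as about the same.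

The calculation gives this step a barrier of 14.4 kcal/mol in the gas phase.

In acetonitrile the conductor-like model lowers the barrier by 1.5 kcal/mol and SMD lowers it by 2.1 kcal/mol.

In toluene the conductor-like model lowers the barrier by 0.9 kcal/mol and SMD lowers it by 1.3 kcal/mol.

Acetonitrile leaves the barrier 0.6 kcal/mol below where toluene leaves it, both in the conductor-like model.

By charge is meant the IAO charge.

As drawn, C3 is the carbon bearing the fluorine, C5 is its neighbour in the fluorinated ketene, C2 is the carbon of the chlorinated ketene that bears O8, and O8 is the oxygen of that ketene; at these atoms C3-C2 and C5-O8 form, while C3-C5 and C2-O8 drop to single bonds.

At the transition state the labelled atoms bear about as much charge, signs aside, as at the reactant end of the path.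

Of every 100 steps computed alike whose labelled atoms bear about as much charge, signs aside, at the transition state, acetonitrile in the conductor-like model lowers the barrier in 51, leaves it about the same in 33 and raises it in 16: this step is one of the 51 with the lower barrier; in SMD acetonitrile lowers this step's barrier.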